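`C[C@@:3](C(F)F)([CH2:8][CH:5]=[CH2:7])[CH:6]=[CH2:1]`

Two sigma bonds carry this rearrangement: C7-C1 forms and C8-C3 breaks. In the starting diene `C[C@@:3](C(F)F)([CH2:8][CH:5]=[CH2:7])[CH:6]=[CH2:1]`, C3 is a quaternary carbon that bears a methyl group, a difluoromethyl group, the vinyl unit made of C6 and C1, and the allyl unit made of C8, C5 and C7. The terminal methylene C1 of the vinyl unit and the terminal methylene C7 of the allyl unit are the two ends that become joined. Around these two events the double bonds change places. C3-C6 rises to a double bond, C6-C1 drops to a single bond, C5-C8 rises to a double bond, and C7-C5 drops to a single bond. What results is `C/[C:3](C(F)F)=[CH:6]\[CH2:1][CH2:7][CH:5]=[CH2:8]`, in which C3 has become an alkene carbon that still holds the methyl and the difluoromethyl group, while C8 is now a terminal methylene. The whole change reads `C[C@@:3](C(F)F)([CH2:8][CH:5]=[CH2:7])[CH:6]=[CH2:1]>>C/[C:3](C(F)F)=[CH:6]\[CH2:1][CH2:7][CH:5]=[CH2:8]`.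

At the saddle point the reacting atoms C1, C6, C3, C8, C5 and C7 form a ring of six atoms, and its shape is a boat. The saddle point and the minima on both sides were optimised at B3LYP-D3(BJ)/def2-SVP; every other level discussed below enters as a single point on those structures.

What this case can show is limited and specific. How high is the barrier of this boat-shaped saddle point at the level of the geometries? What does each of the other levels give for it? By how much does each of them differ from the starting value? One convention comes before any energy: unless something else is named, an energy here is an electronic energy at B3LYP-D3(BJ)/def2-SVP in the gas phase, and a barrier is counted from the reactant at its lowest located minimum.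

For the climb from the diene the calculation yields a barrier in electronic energy above the reactant at its lowest located minimum at B3LYP-D3(BJ)/def2-SVP in the gas phase that comes to 39.0 kcal/mol. The single point with another functional and basis set has a barrier in electronic energy above the reactant at its lowest located minimum at M06-2X/6-31G(d)//B3LYP-D3(BJ)/def2-SVP in the gas phase that comes to 46.2 kcal/mol. Next in the series stands a barrier in electronic energy above the reactant at its lowest located minimum at PBE0-D3(BJ)/def2-SVP//B3LYP-D3(BJ)/def2-SVP in the gas phase that comes to 42.5 kcal/mol. The last entry is a barrier in electronic energy above the reactant at its lowest located minimum at PBE0-D3(BJ)/def2-TZVP//B3LYP-D3(BJ)/def2-SVP in the gas phase that comes to 41.0 kcal/mol.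

The reaction energies are a separate matter. The rearrangement has a reaction energy in electronic energy between the separate, relaxed molecules of the two sides at B3LYP-D3(BJ)/def2-SVP in the gas phase that comes to -1.7 kcal/mol. The second level gives a reaction energy in electronic energy between the separate, relaxed molecules of the two sides at M06-2X/6-31G(d)//B3LYP-D3(BJ)/def2-SVP in the gas phase that comes to 0.4 kcal/mol. The third provides a reaction energy in electronic energy between the separate, relaxed molecules of the two sides at PBE0-D3(BJ)/def2-SVP//B3LYP-D3(BJ)/def2-SVP in the gas phase that comes to -1.8 kcal/mol. The fourth supplies a reaction energy in electronic energy between the separate, relaxed molecules of the two sides at PBE0-D3(BJ)/def2-TZVP//B3LYP-D3(BJ)/def2-SVP in the gas phase that comes to -3.1 kcal/mol.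

There remain the shifts of the barrier, taken in the same order. Going from B3LYP-D3(BJ)/def2-SVP to M06-2X/6-31G(d)//B3LYP-D3(BJ)/def2-SVP, in electronic energy in the gas phase, raises the barrier, counted from the reactant at its lowest located minimum, by 7.2 kcal/mol. Going from B3LYP-D3(BJ)/def2-SVP to PBE0-D3(BJ)/def2-SVP//B3LYP-D3(BJ)/def2-SVP, in electronic energy in the gas phase, raises the barrier, counted from the reactant at its lowest located minimum, by 3.5 kcal/mol. Going from B3LYP-D3(BJ)/def2-SVP to PBE0-D3(BJ)/def2-TZVP//B3LYP-D3(BJ)/def2-SVP, in electronic energy in the gas phase, raises the barrier, counted from the reactant at its lowest located minimum, by 2.1 kcal/mol.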